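In `[CH:4]#[N+:2][O-:5].FC(F)(F)[C:3]#[N:7]>>FC(F)(F)[c:3]1[o:5][n:2][cH:4][n:7]1` two bonds have to be made, C4-N7 and O5-C3. In `[CH:4]#[N+:2][O-:5]`, C4 carries the hydrogen, N2 the positive charge and O5 the negative one; in `[N:7]#[C:3]C(F)(F)F`, C3 carries the trifluoromethyl group. The ring of the product runs C3, O5, N2, C4, N7, five atoms as drawn. As drawn, from left to right, this step is a 1,3-dipolar cycloaddition of a nitrile oxide to a nitrile.

What has to be known before anyone quotes a barrier for this step? From which starting point is it counted, by which method, and in what surroundings? Does the answer move with each of these choices?

A convention comes first: barriers are counted from the separated molecules; unless something else is named they are given in electronic energy, in the gas phase, at ωB97M-V/def2-TZVP//B3LYP-D3(BJ)/def2-SVP. On that convention the calculation arrives at a barrier in electronic energy above the separated molecules at ωB97M-V/def2-TZVP//B3LYP-D3(BJ)/def2-SVP in the gas phase that comes to 13.2 kcal/mol.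

Is the separated pair the one possible start? The two partners also form a complex at the reactant end of the path, and that minimum is a starting point of its own. Counted from this complex, the same saddle point has a barrier in electronic energy above the complex of the two partners at ωB97M-V/def2-TZVP//B3LYP-D3(BJ)/def2-SVP in the gas phase that comes to 17.4 kcal/mol. How far apart do the two zeros lie on the method that made the geometries? Counted from the complex of the two partners the barrier in electronic energy at B3LYP-D3(BJ)/def2-SVP in the gas phase is 5.3 kcal/mol higher than counted from the separated molecules. One caution: in a basis of this size each partner borrows the other's basis functions once the two are close, which lowers the complex and the transition state by a few kcal/mol against the separated molecules (basis-set superposition).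

Now the method. Keep the structures, replace the energy calculation, and ask whether the barrier stays where it was. On the geometries optimised at B3LYP-D3(BJ)/def2-SVP, the saddle point's and those of the minima on both sides, the barrier in electronic energy above the separated molecules in the gas phase comes to 10.6 kcal/mol at B3LYP-D3(BJ)/def2-SVP, 12.5 kcal/mol at B3LYP-D3(BJ)/def2-TZVP, 14.3 kcal/mol at M06-2X/6-311+G(d,p), 13.7 kcal/mol at ωB97X-D/def2-SVP and 13.2 kcal/mol at ωB97M-V/def2-TZVP. Each of these can be checked as a shift against the method of the geometries. Going from B3LYP-D3(BJ)/def2-SVP to B3LYP-D3(BJ)/def2-TZVP//B3LYP-D3(BJ)/def2-SVP, in electronic energy in the gas phase, raises the barrier, counted from the separated molecules, by 1.9 kcal/mol. A second comparison has the same reference: going from B3LYP-D3(BJ)/def2-SVP to ωB97X-D/def2-SVP//B3LYP-D3(BJ)/def2-SVP, in electronic energy in the gas phase, raises the barrier, counted from the separated molecules, by 3.1 kcal/mol. The third one reads alike: going from B3LYP-D3(BJ)/def2-SVP to M06-2X/6-311+G(d,p)//B3LYP-D3(BJ)/def2-SVP, in electronic energy in the gas phase, raises the barrier, counted from the separated molecules, by 3.7 kcal/mol.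

What do the surroundings do? Two continuum models of each of two solvents answer that. Going from the gas phase to a conductor-like polarizable continuum model of acetonitrile at B3LYP-D3(BJ)/def2-SVP, in electronic energy, raises the barrier, counted from the separated molecules, by 1.9 kcal/mol, while going from the gas phase to the SMD (solvation model based on density) continuum model of acetonitrile at B3LYP-D3(BJ)/def2-SVP, in electronic energy, moves the barrier, counted from the separated molecules, by 0.9 kcal/mol, which counts as about the same. Going from the gas phase to a conductor-like polarizable continuum model of toluene at B3LYP-D3(BJ)/def2-SVP, in electronic energy, moves the barrier, counted from the separated molecules, by 1.0 kcal/mol, which counts as about the same, and going from the gas phase to the SMD (solvation model based on density) continuum model of toluene at B3LYP-D3(BJ)/def2-SVP, in electronic energy, moves the barrier, counted from the separated molecules, by 0.5 kcal/mol, which counts as about the same.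

Where does the step lead, once the ring `FC(F)(F)c1ncno1` has closed? The step has a reaction energy in electronic energy between the minima at the two ends of the path at B3LYP-D3(BJ)/def2-SVP in the gas phase that comes to -53.1 kcal/mol. The calculation also finds a reaction energy in electronic energy between the minima at the two ends of the path at ωB97M-V/def2-TZVP//B3LYP-D3(BJ)/def2-SVP in the gas phase that comes to -58.4 kcal/mol.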